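How far along its path does the saddle point of this step lie, and where does that place it among the steps of its class?

At the reactant end of the path, before any bond has started to change, the two partners are the molecules on the left of this reaction: `C[c:8]1[n:7][n:3][cH:9][n:4][n:2]1.O=[N+]([O-])[CH:6]=[CH2:11]>>C[C@@:8]12[N:7]=[N:3][C@@H:9]([N:4]=[N:2]1)[C@H:6]([N+](=O)[O-])[CH2:11]2`. One of them, `C[c:8]1[n:7][n:3][cH:9][n:4][n:2]1`, is a six-membered ring of four nitrogen atoms and two carbon atoms. The ring runs C8, N7, N3, C9, N4, N2 and back to C8, so each way round the ring from C8 to C9 passes through two bonded nitrogens, the pair N7 and N3 on one side and the pair N2 and N4 on the other. The other partner, `O=[N+]([O-])[CH:6]=[CH2:11]`, is nitroethene, a two-carbon alkene whose double bond is C11-C6. The step drawn here, read from left to right, is a Diels-Alder reaction of an azine with an alkene.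

The four reacting atoms carry different groups. C8 bears a methyl group and has N7 and N2 as ring neighbours. C9 bears a hydrogen atom and has N3 and N4 as ring neighbours. On the alkene, C6 bears the nitro group and one hydrogen atom, and C11 is the methylene end with two hydrogen atoms.

As drawn, the methyl-bearing ring carbon joins the methylene end, and the hydrogen-bearing ring carbon joins the nitro-bearing carbon: C8-C11 forms and C9-C6 forms. Those are the two new bonds, and the drawing shows no bond that breaks. Inside the ring of the azine, the bonding is redrawn. C8-N7 drops to a single bond, as do C8-N2, N3-C9 and N4-C9. N7-N3 rises to a double bond, and so does N2-N4. On the alkene, C11-C6 drops to a single bond.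

The product, `C[C@@:8]12[N:7]=[N:3][C@@H:9]([N:4]=[N:2]1)[C@H:6]([N+](=O)[O-])[CH2:11]2`, holds every atom of both partners and is bicyclic. C8 and C9 are its bridgeheads, and three two-atom bridges link them: N7-N3, N2-N4 and C11-C6. C8 now has four single bonds, to the methyl group, N7, N2 and C11. C9 has four single bonds as well, to its hydrogen atom, N3, N4 and C6. The nitro group stays on C6, in the carbon bridge, next to the bridgehead C9.

At B3LYP-D3(BJ)/def2-SVP in the gas phase: electronic energies, counted from the complex of the two partners; a bond's progress is the share made of its change in Wiberg bond order between the path's two ends. 16.8 kcal/mol is the barrier, -15.9 kcal/mol the reaction energy. At the saddle point C8-C11 measures 2.11 Å (bond order 0.39) and C9-C6 measures 2.13 Å (bond order 0.36). The 422 steps of its class, computed alike, have a median of 42% for how far the two forming bonds have come at the saddle point, and eight of ten lie between 39% and 45%; here it is 40% on the mean: this step lies at the lower edge of that span, within a point of its end. Of these steps the half with a reaction energy of -5.7 kcal/mol or under has its saddle points at a median of 41%, the other half at 44%: in this class the bonds have come less far at the saddle points of the more downhill steps; this step is of the more downhill half. Its class beside two others computed alike, in the order of their median reaction energies; each gives that median and the median of how far the bonds have come at the saddle points: a 1,3-dipolar cycloaddition of a carbonyl oxide to an alkene, 105 steps: -52.4 kcal/mol, 21%; a retro-Diels-Alder loss of carbon dioxide from the bicyclic adduct of a 2-pyrone and an alkene, 246 steps: -9.5 kcal/mol, 54%; this step's class, 422 steps: -5.7 kcal/mol, 42%. In this step's class the bonds have come within 3 points of the class's median in eight of ten or more of the steps: so much to allow for on a next step of the class; less far the more downhill that next step is. At the more reliable ωB97M-V/def2-TZVP the median reaction energy for this step's class would be about -12 kcal/mol in place of -5.7 kcal/mol. At ωB97M-V/def2-TZVP the median reaction energy for the retro-Diels-Alder loss of carbon dioxide from the bicyclic adduct of a 2-pyrone and an alkene would be about -6 kcal/mol in place of -9.5 kcal/mol.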